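Which bonds change when this nitrone adds to this imine, and what sits at the reacting atoms? Start with the drawing, where the groups on those atoms can be read directly: `CC[N+:5](=[CH2:9])[O-:1].C/[N:6]=[CH:2]/CC(F)F>>CC[N:5]1[CH2:9][C@@H:2](CC(F)F)[N:6](C)[O:1]1`. As drawn, from left to right, this step is a 1,3-dipolar cycloaddition of a nitrone to an imine. This way round is one of two ways in which these two partners could add; calculation alone does not settle which way such partners take in an experiment. In the nitrone, N5 carries a formal positive charge and an ethyl group. It is double-bonded to C9, a methylene carbon with two hydrogens, and single-bonded to O1, which carries a formal negative charge. In the imine, C2 and N6 share the double bond. N6 bears a methyl group. C2 bears one hydrogen and a difluoroethyl group, attached through its methylene carbon, and the two fluorine atoms stand on the next carbon of that chain. Two bonds form: C9-C2 joins the methylene end of the nitrone to the imine carbon, and O1-N6 joins the nitrone oxygen to the imine nitrogen. C9-N5 drops to a single bond, and C2-N6 drops to a single bond. The product carries no formal charges, and its five-membered ring holds O1 between N5 and N6. C2 is drawn there as a stereocentre. No structure was relaxed in a solvent model: each such model acts on the gas-phase geometries as they are; the zero of every barrier is the separated molecules; the barriers told here are electronic energies, all at B3LYP-D3(BJ)/def2-SVP. This step's barrier stands at 18.8 kcal/mol in the gas phase and at 20.8 kcal/mol in a conductor-like polarizable continuum model of acetonitrile, a shift of +2.0 kcal/mol with the change of medium. Taking the 63 counted steps of the class together, eight of ten shifts lie from +2.4 kcal/mol to +4.8 kcal/mol, around a median of +3.7 kcal/mol; this step does not belong to those counted and lies below that span; this step carries the note above, and most steps with such a note were left out of such counts. Where a further step of this class comes in, add 3.7 kcal/mol to the value in the gas phase, and the result estimates that step's barrier in the conductor-like model of acetonitrile; the margin on that is 1.3 kcal/mol (so far does the span reach from its median); the margin is as wide as the shift scatters in the class and says nothing of a model's accuracy. Carried out on this step, the rule gives 18.8 kcal/mol plus 3.7 kcal/mol, that is 22.5 kcal/mol; in the conductor-like model of acetonitrile the calculation finds 20.8 kcal/mol; the two lie 1.7 kcal/mol apart, outside the margin; with nothing added the gap would be 2.0 kcal/mol. The transition state computed for this step is the endo one.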